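Start with the drawing: `[CH:4]#[N+:9][O-:7].C/[CH:1]=[N:3]/C>>C[C@@H:1]1[O:7][N:9]=[CH:4][N:3]1C`. What sits on the reacting atoms? C4 carries one hydrogen and is joined to N9, which bears the formal positive charge, and O7 on N9 bears the formal negative charge. In the other partner, C1 carries a methyl group and a hydrogen, N3 carries a methyl group, and a double bond joins the two. C4-N3 and O7-C1 are the two bonds that form. N3-C1 drops to a single bond, C4-N9 drops from a triple to a double bond, and the product holds a five-membered ring running through C1, O7, N9, C4 and N3.

As drawn, from left to right, this step is a 1,3-dipolar cycloaddition of a nitrile oxide to an imine.

Now to the question for today. How high is the barrier of this step? Is that one number or several? Which kind of energy do you quote, and what happens when you change it?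

You need a common footing, so take this one: energies are given in electronic energy at ωB97M-V/def2-TZVP//B3LYP-D3(BJ)/def2-SVP in the gas phase, unless something else is named, and a barrier is counted from the separated molecules. The bare starting point is a barrier in electronic energy above the separated molecules at ωB97M-V/def2-TZVP//B3LYP-D3(BJ)/def2-SVP in the gas phase that comes to 13.0 kcal/mol.

Now walk up the ladder of energies, one rung at a time. The next rung is a barrier in electronic energy with zero-point energy above the separated molecules at ωB97M-V/def2-TZVP//B3LYP-D3(BJ)/def2-SVP in the gas phase that comes to 14.4 kcal/mol. Then comes a barrier in enthalpy above the separated molecules at ωB97M-V/def2-TZVP//B3LYP-D3(BJ)/def2-SVP in the gas phase that comes to 13.6 kcal/mol.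

What do we mean by the free energy of activation? It is the gap between the transition state and the reactants in their standard state that enters the rate constant, at a given temperature and pressure.

With harmonic modes, the calculation has a barrier in free energy (harmonic, 1 atm) above the separated molecules at ωB97M-V/def2-TZVP//B3LYP-D3(BJ)/def2-SVP in the gas phase that comes to 24.1 kcal/mol. What about the low modes? Treated after Grimme, they give a barrier in free energy (low modes after Grimme, 1 atm) above the separated molecules at ωB97M-V/def2-TZVP//B3LYP-D3(BJ)/def2-SVP in the gas phase that comes to 24.8 kcal/mol. And the standard state? Back with harmonic modes, the switch brings a barrier in free energy (harmonic, 1 M) above the separated molecules at ωB97M-V/def2-TZVP//B3LYP-D3(BJ)/def2-SVP in the gas phase that comes to 22.3 kcal/mol. With both choices made, you arrive at a barrier in free energy (low modes after Grimme, 1 M) above the separated molecules at ωB97M-V/def2-TZVP//B3LYP-D3(BJ)/def2-SVP in the gas phase that comes to 22.9 kcal/mol.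

Where does the step lead? The step shows a reaction energy in electronic energy between the minima at the two ends of the path at B3LYP-D3(BJ)/def2-SVP in the gas phase that comes to -35.3 kcal/mol. It also shows a reaction energy in electronic energy between the minima at the two ends of the path at ωB97M-V/def2-TZVP//B3LYP-D3(BJ)/def2-SVP in the gas phase that comes to -41.3 kcal/mol.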